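Let us start with what the forecaster could see, and what it could not. It had the structures, the bonds that change, the level, the medium and the question. It had no number from the calculation, so you should put yourself in the same position. Here is the reaction: `CCc1cccc([C:9]#[N+:6][S-:4])c1.[CH:3]#[CH:5]>>CCc1cccc(-[c:9]2[n:6][s:4][cH:5][cH:3]2)c1`. The step drawn here, read from left to right, is a 1,3-dipolar cycloaddition of a nitrile sulfide to an alkyne. Partner A is `CCc1cccc([C:9]#[N+:6][S-:4])c1`, which bears S4, N6 and C9, and partner B is `[CH:3]#[CH:5]`, which bears C3 and C5.

What can you read off the drawing? In partner A, C9 carries the ring with the ethyl group, N6 sits in the middle of the chain, and S4 stands at its end. Partner B is the smallest alkyne there is. The new bonds are C9-C3 and S4-C5. The product holds a five-membered ring of three carbons, one nitrogen and one sulfur.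

How high should the climb be? The forecaster reasoned that a high-energy dipole should react readily with even an unactivated alkyne. It judged that acetylene offers no polarization and that the properties of the dipole should govern the barrier. What about the lengths at the saddle point? The forecaster expected the carbon terminus C9 to overlap well with C3. It reasoned that the large and diffuse sulfur S4 should stay at a greater distance from C5 because its final bond would be longer. And where on the path should the saddle point sit? The forecaster concluded that the strongly exothermic formation of the ring should place the transition state early, with both forming bonds still distant from their final lengths.

Now to the calculation. The path has a single stage, which gives you one saddle point to examine. Before any energy, a convention: energies are given in electronic energy at ωB97M-V/def2-TZVP//B3LYP-D3(BJ)/def2-SVP in the gas phase, unless something else is named, and a barrier is counted from the complex of the two partners.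

How high is the climb, then? With the partners taken apart, the calculation places the saddle point at a barrier of 6.5 kcal/mol in electronic energy above the separated molecules at B3LYP-D3(BJ)/def2-SVP in the gas phase. The same saddle point, taken from the other starting point, stands at a barrier of 13.0 kcal/mol in electronic energy above the complex of the two partners at B3LYP-D3(BJ)/def2-SVP in the gas phase. Keep basis-set superposition in mind: with a double-zeta basis, partners that sit close use each other's basis functions, so the complex and the saddle point both come out a few kcal/mol too low relative to the separated molecules. What does it cost to bring the partners into their saddle-point shapes? The electronic distortion energy of partner B at B3LYP-D3(BJ)/def2-SVP in the gas phase, 5.5 kcal/mol, is smaller than that of partner A, 13.1 kcal/mol. Against that cost stands an electronic interaction energy of -12.1 kcal/mol between the two distorted partners at the transition state at B3LYP-D3(BJ)/def2-SVP in the gas phase.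

Now change the method on the same geometries. One alternative gives a barrier of 12.5 kcal/mol in electronic energy above the complex of the two partners at B3LYP-D3(BJ)/6-31G(d)//B3LYP-D3(BJ)/def2-SVP in the gas phase. Another gives a barrier of 15.8 kcal/mol in electronic energy above the complex of the two partners at ωB97X-D/def2-SVP//B3LYP-D3(BJ)/def2-SVP in the gas phase. A third gives a barrier of 16.5 kcal/mol in electronic energy above the complex of the two partners at ωB97X-D/6-311+G(d,p)//B3LYP-D3(BJ)/def2-SVP in the gas phase. The figure we work with is a barrier of 15.5 kcal/mol in electronic energy above the complex of the two partners at ωB97M-V/def2-TZVP//B3LYP-D3(BJ)/def2-SVP in the gas phase. The blind forecast of 10.0 kcal/mol for the barrier in electronic energy above the complex of the two partners at ωB97M-V/def2-TZVP//B3LYP-D3(BJ)/def2-SVP in the gas phase came out 5.5 kcal/mol too low. The whole step carries a reaction energy in electronic energy between the minima at the two ends of the path at ωB97M-V/def2-TZVP//B3LYP-D3(BJ)/def2-SVP in the gas phase that comes to -82.5 kcal/mol.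

Next, look at the geometry, beginning with the carbon end. The calculation has a C9-C3 distance of 2.27 Å at the transition state, set against a C9-C3 distance of 1.44 Å at the product end of the path. The blind forecast of 2.25 Å for C9-C3 at the transition state came out 0.02 Å too short, which counts as a hit. Turn to the other new bond, and the optimised structures have an S4-C5 distance of 2.76 Å, set against an S4-C5 distance of 1.72 Å at the product end of the path. For the sulfur end, the blind forecast of 2.60 Å for S4-C5 at the transition state came out 0.16 Å too short.

Lengths are one measure, and electrons give you another. Bond orders are Wiberg bond orders in the IAO basis and charges are IAO charges, at B3LYP-D3(BJ)/def2-SVP. How much charge crosses between the partners? Partner A has given up 0.04 e of charge at the transition state, and partner B has taken up 0.04 e of charge at the transition state. Which frontier pair lies closer? The gap from the HOMO of partner B to the LUMO of partner A at B3LYP-D3(BJ)/def2-SVP, 6.1 eV, is smaller than the gap from the HOMO of partner A to the LUMO of partner B at B3LYP-D3(BJ)/def2-SVP, 6.6 eV. On the sulfur atom, the calculation has -0.11 e on S4 at the reactant end of the path, then 0.03 e on S4 at the transition state.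

And how far have the bonds come? The two new bonds show C9-C3 with a bond order of 0.24 and S4-C5 with a bond order of 0.23. The two bonds that give up order show C9-N6 with a bond order of 2.15 and C3-C5 with a bond order of 2.69. C9-C3 has covered 20% of the way to its product bond order, and S4-C5 has covered 18% of the way to its product bond order. At the transition state, C9-C3 and S4-C5 are about equally far along. The two forming bonds have made 19% of their change in bond order on average at the transition state. As for where the saddle point sits on the path, the blind forecast that the transition state would be early holds: this is an early transition state.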